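Two bonds have to break in `C[C@:8]12C[C@H](C3CC3)[C@H:2]([CH:1]=[N:7]1)[N:6]=[N:4]2`, C8-N4 and N6-C2, and no bond forms between atoms that were unconnected. The remaining changes are changes of order. C8-N7 rises to a double bond, C2-C1 rises to a double bond, C1-N7 drops to a single bond, and N4-N6 rises to a triple bond. The pair of nitrogen atoms leaves as `N#N`. What remains is `C[C:8]1=[N:7][CH:1]=[CH:2][C@@H](C2CC2)C1`, a six-membered ring that holds one nitrogen atom. The methyl group stands on C8, and the cyclopropyl group stands on the ring carbon next to C2.

All the numbers discussed here belong to one and the same saddle point between these structures. How high is it? From which starting point is that height counted? How far does the figure move with the level of theory, and how far with a continuum solvent? The level is ωB97M-V/def2-TZVP//B3LYP-D3(BJ)/def2-SVP in the gas phase and the energies are given in electronic energy, unless something else is named; a barrier is counted from the reactant at its lowest located minimum. On that convention, the loss of nitrogen has a barrier in electronic energy above the reactant at its lowest located minimum at ωB97M-V/def2-TZVP//B3LYP-D3(BJ)/def2-SVP in the gas phase that comes to 10.8 kcal/mol.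

One molecule enters the step, and the path has a minimum of its own at its reactant end. That starting point carries a barrier in electronic energy above the minimum at the reactant end of the path at ωB97M-V/def2-TZVP//B3LYP-D3(BJ)/def2-SVP in the gas phase that comes to 10.8 kcal/mol.

What becomes of the height when the functional and the basis set are exchanged? Keeping the structures of the saddle point and of the minima on both sides as B3LYP-D3(BJ)/def2-SVP gave them, the barrier in electronic energy above the reactant at its lowest located minimum in the gas phase is 7.3 kcal/mol at B3LYP-D3(BJ)/def2-SVP, 9.9 kcal/mol at PBE0-D3(BJ)/def2-TZVP, 12.2 kcal/mol at ωB97X-D/def2-SVP, 11.0 kcal/mol at ωB97X-D/def2-TZVP and 10.8 kcal/mol at ωB97M-V/def2-TZVP. Each of the other levels can then be set against the one that supplied the structures. For the first comparison, in electronic energy in the gas phase, the change from B3LYP-D3(BJ)/def2-SVP to PBE0-D3(BJ)/def2-TZVP//B3LYP-D3(BJ)/def2-SVP raises the barrier, counted from the reactant at its lowest located minimum, by 2.7 kcal/mol. Next, in electronic energy in the gas phase, the change from B3LYP-D3(BJ)/def2-SVP to ωB97X-D/def2-SVP//B3LYP-D3(BJ)/def2-SVP raises the barrier, counted from the reactant at its lowest located minimum, by 4.9 kcal/mol. Third, in electronic energy in the gas phase, the change from B3LYP-D3(BJ)/def2-SVP to ωB97X-D/def2-TZVP//B3LYP-D3(BJ)/def2-SVP raises the barrier, counted from the reactant at its lowest located minimum, by 3.8 kcal/mol.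

The continuum solvents come last, two of them, each through two models. For the first solvent, going from the gas phase to a conductor-like polarizable continuum model of acetonitrile at B3LYP-D3(BJ)/def2-SVP, in electronic energy, raises the barrier, counted from the reactant at its lowest located minimum, by 1.8 kcal/mol. With the second model of that solvent, going from the gas phase to the SMD (solvation model based on density) continuum model of acetonitrile at B3LYP-D3(BJ)/def2-SVP, in electronic energy, raises the barrier, counted from the reactant at its lowest located minimum, by 2.1 kcal/mol. For the other solvent, going from the gas phase to a conductor-like polarizable continuum model of toluene at B3LYP-D3(BJ)/def2-SVP, in electronic energy, moves the barrier, counted from the reactant at its lowest located minimum, by 1.0 kcal/mol, which counts as about the same. With its second model, going from the gas phase to the SMD (solvation model based on density) continuum model of toluene at B3LYP-D3(BJ)/def2-SVP, in electronic energy, moves the barrier, counted from the reactant at its lowest located minimum, by 1.0 kcal/mol, which counts as about the same.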